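In `COc1ccc([C:5]#[N+:2][CH2-:1])cc1.CS[C:3]#[CH:7]>>COc1ccc([C:5]2=[N:2][CH2:1][C:3](SC)=[CH:7]2)cc1`, C5-C7 and C1-C3 have to be made, and no bond has to be broken outright. As drawn, from left to right, this step is a 1,3-dipolar cycloaddition of a nitrile ylide to an alkyne.

What does the nitrile ylide bring? In `COc1ccc([C:5]#[N+:2][CH2-:1])cc1` the reacting chain runs C5, N2, C1. C5 carries an aryl group, a benzene ring with a methoxy group para to C5, and is triple-bonded to N2. N2 bears the formal positive charge and is singly bonded to C1. C1 is a methylene carbon with two hydrogens and the formal negative charge.

What does the alkyne bring? In `CS[C:3]#[CH:7]` the two carbons C3 and C7 are joined by a triple bond. C3 carries a methylthio group, attached through its sulfur atom, and C7 carries one hydrogen. The two alkyne carbons therefore differ in what they bear.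

Which end meets which? As drawn, the methylene carbon C1 bonds to the sulfur-bearing C3, and the aryl-bearing C5 bonds to the hydrogen-bearing C7.

What becomes of the multiple bonds? C7-C3 drops to a double bond. The carbon-nitrogen triple bond of the ylide appears as a carbon-nitrogen double bond in the product, and both formal charges are gone.

What is new in the product? `COc1ccc([C:5]2=[N:2][CH2:1][C:3](SC)=[CH:7]2)cc1` contains a five-membered ring of four carbons and one nitrogen. In it, C5 bears the aryl group and is double-bonded to N2, C1 is a methylene link between N2 and C3, and C3 keeps the methylthio group.

Gas phase, electronic energies, barriers from the separated molecules; the geometries come from B3LYP-D3(BJ)/def2-SVP. The barrier of this step: 2.0 kcal/mol at B3LYP-D3(BJ)/def2-SVP; 5.2 kcal/mol at ωB97M-V/def2-TZVP; the move, +3.2 kcal/mol. For that change the class's median is +2.9 kcal/mol over 50 steps computed alike; eight of ten lie between +2.4 kcal/mol and +4.6 kcal/mol; this step lies inside that span. What to allow for on a next step of this class computed alike: 1.7 kcal/mol around the barrier at B3LYP-D3(BJ)/def2-SVP with the class's median added, as in eight of ten or more of these steps. For this step too the sum came within the allowance: 4.9 kcal/mol, 0.3 kcal/mol from its barrier at ωB97M-V/def2-TZVP; without the median added the miss is 3.2 kcal/mol; this step is one of the 50 steps counted.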